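Student: What happens when the radical carbon in this molecule meets its own allyl group?

Tutor: Let us begin with the drawing: `c1(c(N(C[CH:4]=[CH2:7])C(=O)OC2CCCCC2)[c:5]c(-c2ccc3c(c2)sc(NC(=O)C)n3)nc1)C>>c12c(cc(-c3ncc(C)c4[c:5]3[CH2:7][CH:4]CN4C(OC3CCCCC3)=O)cc1)sc(NC(C)=O)n2`. The radical centre is C5, a carbon of the pyridine ring. One ring neighbour of C5 carries the benzothiazole unit, which has the acetylamino group on it. The other ring neighbour carries a nitrogen atom. That nitrogen holds the cyclohexyl carbamate group and the allyl chain. Follow the chain outward: a methylene group comes next, then C4, which bears one hydrogen, and then the terminal C7, which bears two. C4 and C7 are joined by a double bond.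

Now compare the two sides of the drawing. The new bond C7-C5 forms, and C7-C4 turns into a single bond. In the product, C4 carries the unpaired electron, and C7 is a methylene group linking C4 to the pyridine ring. The reaction is a six-membered ring closure by an aryl radical on an allyl group.

Two questions come next. How far apart are C7 and C5 in the transition structure? And what has become of C7-C4 there? The transition state has C7-C5 of length 2.27 Å at the transition state, beside a C7-C4 separation of 1.35 Å in the transition state. For comparison, the reactant has C7-C4 of length 1.33 Å at the start of the path. The product has C7-C4 measuring 1.49 Å at the product end, beside a C7-C5 separation of 1.51 Å at the path's end.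

Now for the energies: the measure is gas-phase electronic energy, from the minimum on the reactant side. Behind both geometries and energies stands a neural network potential, OrbMol v2. How high is the barrier? The calculation yields a barrier that comes to 6.4 kcal/mol. And where does the step finish? Its balance is a reaction energy of -36.8 kcal/mol from one end of the path to the other. A single starting conformer stands behind the barrier. The potential was built to copy ωB97M-V/def2-TZVPD.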